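The forecaster could see the drawn reactants and products, the bonds that change and what was asked, and it could see no number from the calculation. The reaction as drawn is `c1ccc(OC(C)C)cc1-c1c[n:3]nc(-c2ccccc2)c1.[CH3:5][Br:2]>>c1c(c[n+:3]([CH3:5])nc1-c1ccccc1)-c1cccc(c1)OC(C)C.[Br-:2]`. The step is a substitution of halide by the ring nitrogen of a pyridine-type heteroarene.

On the left, N3 sits in a six-membered ring beside a second ring nitrogen, and the methyl carbon C5 carries Br2. On the right, N3 bears the methyl group and a formal positive charge, and bromide stands apart as an anion. N3-C5 forms and C5-Br2 breaks.

The forecaster reasoned that two neutral molecules would give a cation and an anion in this step. It thought that only their mutual attraction and the polarisability of the substrate would ease the growing charges. The forecaster judged that the lone pair on N3 should be about as nucleophilic as that of a simple pyridine. It expected the large conjugated framework to spread the positive charge and to lower the energy noticeably. The forecaster assumed that bromide would be a good leaving group with a weak bond to carbon. The forecaster inferred its barrier from these points, with some gain expected from long-range attraction. The forecaster expected C5-Br2 to be stretched at the saddle point since considerable charge separation would be needed. It expected N3-C5 to be largely formed there but above its final length.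

Now the calculation. The origin of both geometries and energies is a neural network potential, OrbMol v2. Barriers start from the separated molecules, as gas-phase electronic energy, if nothing else is said.

The step comes with a barrier that comes to 25.6 kcal/mol. The blind guess of 19.0 kcal/mol for the barrier ended up 6.6 kcal/mol too low. The path started from one starting conformer.

Turning to the bonds, charges and Wiberg bond orders were taken from GFN2-xTB. The saddle point has N3-C5-Br2 at 180° at the saddle. Its two changing bonds show an N3-C5 bond order of 0.46 in the transition structure and a C5-Br2 bond order of 0.46.

Next, the new bond to nitrogen. The product has N3-C5 measuring 1.46 Å at the product end, and the saddle point has an N3-C5 length of 1.88 Å at the saddle. The forecast of 2.00 Å for N3-C5 lay 0.12 Å too long.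

Then the bond to bromine. The reactant shows C5-Br2 at 1.94 Å at the path's reactant end, and the transition state has a C5-Br2 distance of 2.51 Å at the saddle point. The guess of 2.45 Å for C5-Br2 proved 0.06 Å too short. The potential imitates ωB97M-V in def2-TZVPD.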